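The bonds to be made and broken stand in `C[S@@:8](=[O:9])[C@:7]1(c2c(F)c(F)c(F)c(F)c2F)CC[CH2:3]1>>C[S:8][OH:9].Fc1c(F)c(F)c([C:7]2=[CH:3]CC2)c(F)c1F`: H3-O9 forms, H3-C3 breaks, and C7-S8 breaks.

As drawn, from left to right, this step is a sulfoxide syn elimination.

What is the molecule on the left? The reactant `C[S@@](=O)C1(c2c(F)c(F)c(F)c(F)c2F)CCC1` is built on a four-membered carbon ring. One ring carbon, C7, carries two substituents: the pentafluorophenyl group and the sulfur S8. S8 bears a methyl group and O9, and the sulfur-oxygen link is drawn double. C3, a ring neighbour of C7, is a methylene carbon, and H3 is one of its two hydrogens. S8 is drawn with a defined configuration; C7 is not a stereocentre, and its stereo mark comes only from the atom labels.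

What stands on the right? There are two separate molecules. In `C[S:8][OH:9]`, S8 bears the methyl group and a single link to O9, and O9 carries the former H3. The other molecule, `Fc1c(F)c(F)c([C:7]2=[CH:3]CC2)c(F)c1F`, is a cyclobutene with the pentafluorophenyl group on C7.

What becomes of the atoms at those bonds? H3 passes from C3 to O9, and the sulfur fragment comes away from the ring. C3-C7 rises to a double bond.

What sits at the reacting carbons on the product side? C3 has one hydrogen, and C7 has no hydrogen. Neither C7 nor S8 has a drawn configuration there.

Reaction energies are differences between the separate, relaxed molecules of the two sides; all energies are electronic energies in the gas phase; the geometries come from B3LYP-D3(BJ)/def2-SVP and stay the same at both levels. From B3LYP/def2-SVP to B3LYP-D3(BJ)/def2-SVP this step's reaction energy goes from 2.7 kcal/mol to 13.7 kcal/mol: the reaction energy shifts by +11.0 kcal/mol. In this class, with 87 steps counted, shifts run from +6.2 kcal/mol to +11.4 kcal/mol in eight cases of ten, with a median of +7.5 kcal/mol; this step, one of those counted, lies inside that span. For a further step of this class, its reaction energy at B3LYP/def2-SVP plus 7.5 kcal/mol stands for the one at B3LYP-D3(BJ)/def2-SVP, allowing 3.9 kcal/mol (how far the span above reaches from its median); that margin is on the change of level alone. Applied to this step, the rule turns 2.7 kcal/mol into 10.2 kcal/mol (plus 7.5 kcal/mol), against 13.7 kcal/mol at B3LYP-D3(BJ)/def2-SVP, 3.5 kcal/mol away, inside the margin.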